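How do I work through this step from the structures alone: `CC1(C)CC(=O)[N-:8][N+:5]1=[CH2:6].C/[CH:1]=[N:7]/C>>CC1(C)CC(=O)[N:8]2[N:5]1[CH2:6][N:7](C)[C@@H:1]2C`?

Begin with the groups on the reacting atoms, as drawn. Partner A is `[CH2:6]=[N+:5]1[N-:8]C(=O)CC1(C)C`, which bears N5, C6 and N8, and partner B is `C/[CH:1]=[N:7]/C`, which bears C1 and N7. In partner A, C6 is a methylene end, doubly bonded to N5. N5 carries the formal positive charge and is also joined to a ring carbon that bears two methyl groups. N8 carries the formal negative charge and stands next to the carbonyl group. In partner B, C1 bears a methyl group and a hydrogen, N7 bears a methyl group, and a double bond joins C1 to N7.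

As drawn, from left to right, this step is a 1,3-dipolar cycloaddition of an azomethine imine to an imine.

Now compare the two sides of the arrow. Two bonds form, C6-N7 and N8-C1. C6-N5 drops to a single bond, and N7-C1 drops to a single bond. The product holds two five-membered rings that share one bond. That leaves questions open: how far has each bond come at the transition state, which partner gives electrons, and how high is the climb?

Take the transition state. How long are the forming bonds there? The optimised structure has 1.92 Å for C6-N7 and 2.24 Å for N8-C1 at the transition state. How far has each come? By bond order is meant the Wiberg bond order in the IAO basis, by charge the IAO charge, at B3LYP-D3(BJ)/def2-SVP. The saddle point carries C6-N7 with a bond order of 0.48 at the transition state and N8-C1 with a bond order of 0.28. For the two drawn double bonds, the same point has C6-N5 with a bond order of 1.36 and N7-C1 with a bond order of 1.53. C6-N7 has covered 46% of the way to its product bond order, and N8-C1 has covered 28% of the way to its product bond order. Where does that place the saddle point on the path? This is an early transition state, and the path runs in one stage.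

Which partner gives electrons? Partner B has given up 0.08 e of charge at the transition state, and partner A has taken up 0.08 e of charge at the transition state. In the orbitals, the gap from the HOMO of partner B to the LUMO of partner A at B3LYP-D3(BJ)/def2-SVP, 5.2 eV, is smaller than the gap from the HOMO of partner A to the LUMO of partner B at B3LYP-D3(BJ)/def2-SVP, 6.2 eV.

Now the energies. What follows is electronic energy at ωB97M-V/def2-TZVP on geometries from B3LYP-D3(BJ)/def2-SVP in the gas phase, with each barrier counted from the complex of the two partners, wherever nothing else is named. What does it cost to bend each partner into its transition-state shape? In the calculation, the electronic distortion energy of partner B at B3LYP-D3(BJ)/def2-SVP in the gas phase, 6.7 kcal/mol, is smaller than that of partner A, 15.7 kcal/mol. How high is the barrier? The calculation gives a 17.2 kcal/mol barrier at ωB97M-V/def2-TZVP//B3LYP-D3(BJ)/def2-SVP in the gas phase, in electronic energy, above the complex of the two partners. Where does the step end? It closes with a reaction energy of -23.3 kcal/mol at ωB97M-V/def2-TZVP//B3LYP-D3(BJ)/def2-SVP in the gas phase, in electronic energy, between the minima at the two ends of the path.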